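`C1C[N+:7]([O-:9])=[CH:4]C1.C/[CH:1]=[CH:2]/C(F)(F)F`

Five atoms, C4, N7, O9, C1 and C2, make up the ring of reacting atoms at the saddle point of `C1C[N+:7]([O-:9])=[CH:4]C1.C/[CH:1]=[CH:2]/C(F)(F)F>>C[C@H:1]1[O:9][N:7]2CCC[C@@H:4]2[C@@H:2]1C(F)(F)F`. The step drawn here, read from left to right, is a 1,3-dipolar cycloaddition of a nitrone to an alkene. What can be read from the drawing alone? In the nitrone, N7 carries a positive charge and O9 a negative one, and N7 is double-bonded to C4; both N7 and C4 belong to a five-membered ring of that molecule as drawn. In the alkene, C1 carries the methyl group and C2 the trifluoromethyl group. Two bonds form, C4-C2 and O9-C1. C4-N7 drops to a single bond, and C2-C1 drops to a single bond. This saddle point is exo.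

Where were these structures found? The saddle point and the minima on both sides were optimised at B3LYP-D3(BJ)/def2-SVP, and every other level named below is a single point on those structures. Two things are open: how high is the barrier, and what number does each other level put on it? Unless something else is named, barriers are counted from the separated molecules and given in electronic energy, in the gas phase, at B3LYP-D3(BJ)/def2-SVP. The step has a 2.2 kcal/mol barrier at B3LYP-D3(BJ)/def2-SVP in the gas phase, in electronic energy, above the separated molecules. For the two ends of the step, the calculation gives a -30.1 kcal/mol reaction energy at B3LYP-D3(BJ)/def2-SVP in the gas phase, in electronic energy, between the separate, relaxed molecules of the two sides.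

What does the dispersion term contribute? With that term removed, the saddle point has an 11.3 kcal/mol barrier at B3LYP/def2-SVP//B3LYP-D3(BJ)/def2-SVP in the gas phase, in electronic energy, above the separated molecules. The two ends then stand at a -22.1 kcal/mol reaction energy at B3LYP/def2-SVP//B3LYP-D3(BJ)/def2-SVP in the gas phase, in electronic energy, between the separate, relaxed molecules of the two sides. How large is the term's share of the barrier? At B3LYP-D3(BJ)/def2-SVP, in electronic energy, the D3(BJ) dispersion term lowers the barrier, counted from the separated molecules, by 9.1 kcal/mol.

Now the basis set: what happens if it alone is exchanged, with the dispersion term kept? This change brings a 2.4 kcal/mol barrier at B3LYP-D3(BJ)/6-31G(d)//B3LYP-D3(BJ)/def2-SVP in the gas phase, in electronic energy, above the separated molecules. Its counterpart for the two ends is a -31.5 kcal/mol reaction energy at B3LYP-D3(BJ)/6-31G(d)//B3LYP-D3(BJ)/def2-SVP in the gas phase, in electronic energy, between the separate, relaxed molecules of the two sides. How far apart are the two barriers? Going from B3LYP-D3(BJ)/def2-SVP to B3LYP-D3(BJ)/6-31G(d)//B3LYP-D3(BJ)/def2-SVP, in electronic energy in the gas phase, moves the barrier, counted from the separated molecules, by 0.2 kcal/mol: the two values count as about the same.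

And a different functional on the basis set of the geometry? That single point yields a 4.1 kcal/mol barrier at ωB97X-D/def2-SVP//B3LYP-D3(BJ)/def2-SVP in the gas phase, in electronic energy, above the separated molecules. For the ends of the step it yields a -36.7 kcal/mol reaction energy at ωB97X-D/def2-SVP//B3LYP-D3(BJ)/def2-SVP in the gas phase, in electronic energy, between the separate, relaxed molecules of the two sides. What is the shift? Going from B3LYP-D3(BJ)/def2-SVP to ωB97X-D/def2-SVP//B3LYP-D3(BJ)/def2-SVP, in electronic energy in the gas phase, raises the barrier, counted from the separated molecules, by 1.9 kcal/mol.

One level remains, and it differs from the geometry's own in both functional and basis set: what does it give? Here the step has a 7.9 kcal/mol barrier at PBE0-D3(BJ)/def2-TZVP//B3LYP-D3(BJ)/def2-SVP in the gas phase, in electronic energy, above the separated molecules. The ends of the step come out at a -29.6 kcal/mol reaction energy at PBE0-D3(BJ)/def2-TZVP//B3LYP-D3(BJ)/def2-SVP in the gas phase, in electronic energy, between the separate, relaxed molecules of the two sides. And the shift for this last single point? Going from B3LYP-D3(BJ)/def2-SVP to PBE0-D3(BJ)/def2-TZVP//B3LYP-D3(BJ)/def2-SVP, in electronic energy in the gas phase, raises the barrier, counted from the separated molecules, by 5.7 kcal/mol. Endo and exo go by the alkene's methyl group here, and not by its trifluoromethyl group.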